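`C=[C:2]([O:5][C:7](=C)C)[O:3]C`

Four atoms, C2, O5, C7 and O3, make up the ring in which the bonds change at the saddle point of this reaction: `C=[C:2]([O:5][C:7](=C)C)[O:3]C>>C=[C:7](C)[O:3]C.C=[C:2]=[O:5]`. A carbon-oxygen bond forms, two carbon-oxygen bonds break and a carbon-oxygen single bond becomes a double bond: this step and the other members of its class, steps that start from one molecule, taken from two public data sets and computed anew, share this pattern of bonds. Of a structure only the changing bonds, and which of them have an atom in common, decide on membership; 10 non-hydrogen atoms is the largest member's size. The starting material, `C=[C:2]([O:5][C:7](=C)C)[O:3]C`, is one open-chain molecule in which O5 bridges two carbons, each of them carrying a methylene end by a double bond. C2 bears its methylene end, O5 and O3, the oxygen of a methoxy group. C7 bears its own methylene end, a methyl group and O5. O3 and C7 share no bond in the drawing; they are linked through C2 and O5. The step joins them: C7-O3 forms. C7-O5 breaks, and C2-O3 breaks. C2-O5 rises to a double bond. Two molecules come out of the one. The products are ketene, `C=[C:2]=[O:5]`, in which C2 bears its methylene end and a double bond to O5, and the enol ether `C=[C:7](C)[O:3]C`, in which C7 bears O3 in place of O5. Both barriers count from the minimum at the reactant end of the path, at B3LYP-D3(BJ)/def2-SVP in the gas phase, with geometries and harmonic frequencies of that level; in this class one molecule passes through the saddle point. No vibration is ever at rest; what all of them keep at absolute zero is the zero-point energy, and its change enters the barrier. In electronic energy the barrier is 61.4 kcal/mol, with zero-point energy 58.9 kcal/mol: this step's correction comes to -2.5 kcal/mol. 110 steps counted for the class: a median correction of -2.7 kcal/mol, four in five between -3.4 kcal/mol and -1.6 kcal/mol; this step's correction lies inside that range. With 2.7 kcal/mol taken off, the electronic barrier met the barrier with zero-point energy within 1.1 kcal/mol in at least four of five counted steps; the same serves for a further step of the class. On this step the rule predicts 58.7 kcal/mol, the calculation finds 58.9 kcal/mol, 0.2 kcal/mol away, inside the margin.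

How often such an estimate holds was counted on some computed cases of the class; for further cases it may hold less often.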